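`[H]/N=[C:3](/C)[NH:4][C:9]#[N:7]`

The left-hand structure carries a methyl group and an imino group on C3, and the imino group bears one hydrogen. C3 is also bonded to N4, which bears one hydrogen and the cyano group. The carbon of that cyano group is C9 and its terminal nitrogen is N7. The atom that is to move, C3, therefore stands at one end of a chain of three atoms, N4, C9 and N7, drawn with a single bond at N4 and a triple bond at N7. The reaction as drawn is `[H]/N=[C:3](/C)[NH:4][C:9]#[N:7]>>[H]/N=[C:3](/C)[N:7]=[C:9]=[NH:4]`.

Reading the two sides against each other, C3-N7 forms and N4-C3 breaks. C3 thereby passes from one end of the chain to the other. N4-C9 rises to a double bond, and C9-N7, drawn triple on the left, stands as a double bond on the right. The methyl group and the imino group are attached to C3 on both sides. On the right, N7 is bonded to C3 and C9, while N4 is bonded only to C9 and its hydrogen. Nothing leaves and no second molecule enters. The transition state has a ring of four atoms, made up of C3, N4, C9 and N7.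

From the structures alone, one would expect this shift to be costly. The forecaster reasoned that a carbon passing through a ring of four atoms should demand far more than a heteroatom shift with lone-pair assistance. It thought that the imine nitrogen and the amidine pi system should give C3 some carbocation-like character. That character should help C3 to bridge the two nitrogens and should lower the cost. The forecaster judged the reactant side to be the more stable one, and it concluded that the transition state should be central. It pictured C3 roughly equidistant from both nitrogens at the saddle point, and it concluded that the bond being lost and the bond being gained should change together. It expected one saddle point and no intermediate, so the path should run in a single stage. The forecaster inferred a figure for the barrier from these considerations.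

The account now passes to the calculation. The level is B3LYP-D3(BJ)/def2-SVP in the gas phase and the energies are given in electronic energy, unless something else is named; a barrier is counted from the minimum at the reactant end of the path. Bond orders are Wiberg bond orders in the IAO basis and charges are IAO charges.

The atoms to watch are C3 and the two nitrogens at the ends of the chain, with the distances C3-N7 and N4-C3 as the measure. Each distance can be read beside its bond order. At 25% of the stretch of the path in which the bonds change the electronic energy at B3LYP-D3(BJ)/def2-SVP in the gas phase is 34.0 kcal/mol above the minimum at the reactant end of the path, with C3-N7 at 2.73 Å (bond order 0.04), N4-C3 at 1.68 Å (0.77).

The next thing to look for is the saddle point itself: where does it stand on this stretch, and how high is it? The transition state lies at 48% of the stretch of the path in which the bonds change. On its place along the path, the blind forecast that the transition state would be central holds: judged by how far the bond changes have come, the transition state is central. The calculation gives a barrier in electronic energy above the minimum at the reactant end of the path at B3LYP-D3(BJ)/def2-SVP in the gas phase that comes to 67.3 kcal/mol. Beside it stands a barrier in electronic energy above the minimum at the reactant end of the path at ωB97M-V/def2-TZVP//B3LYP-D3(BJ)/def2-SVP in the gas phase that comes to 65.7 kcal/mol. On the height, the blind forecast of 48.0 kcal/mol for the barrier in electronic energy above the minimum at the reactant end of the path at B3LYP-D3(BJ)/def2-SVP in the gas phase came out 19.3 kcal/mol too low.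

How do the two bonds that carry the shift compare along the stretch? N4-C3 is half changed at 35% of the stretch of the path in which the bonds change, and C3-N7 is half changed at 65% of that stretch. At the transition state, N4-C3 is further along than C3-N7. The sequence of the two: the blind forecast that the two bonds would change together along the path does not hold: along the path C3-N7 lags behind N4-C3. The forecast that the path would run in one stage holds: the path has a single stage.

The remaining place to look is the stretch beyond the saddle point, where the same two distances can be read again. A reader can set the values there beside those given for the same two bonds on the way up. At 76% of the stretch of the path in which the bonds change the electronic energy at B3LYP-D3(BJ)/def2-SVP in the gas phase is 27.6 kcal/mol above the minimum at the reactant end of the path, with C3-N7 at 1.61 Å (bond order 0.78), N4-C3 at 2.75 Å (0.05). At 76% of that stretch the path is not yet at its end: the energy there lies 26.4 kcal/mol above the minimum at the product end of the path. The step as a whole carries a reaction energy of 1.2 kcal/mol in electronic energy between the minima at the two ends of the path at B3LYP-D3(BJ)/def2-SVP in the gas phase.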